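Which groups sit on or next to the reacting atoms of `COC(OC)/[CH:7]=[CH:5]/[CH2:3][S@+:8](C)[CH2-:9]>>COC(OC)[C@H:7]([CH2:9][S:8]C)[CH:5]=[CH2:3]`? C7 carries a carbon with two methoxy groups and one hydrogen, and S8 carries a methyl group.

The step drawn here, read from left to right, is a [2,3]-sigmatropic rearrangement of an allylic sulfonium or ammonium ylide.

What is each molecule? The reactant is a sulfonium ylide: S8 bears a formal positive charge, and C9, a methylene end, bears a formal negative charge. S8 is also bonded to C3, a methylene group attached to C5, and C7-C5 is a double bond drawn trans. The product is an uncharged sulfide: S8 stands between the methyl group and C9, and C9 is bonded to C7. C7 also bears C5 and one hydrogen, and C5 and C3 make up a terminal vinyl group.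

Which bonds change? C7-C9 is new on the product side, and C3-S8 is gone. C7-C5 drops to a single bond, and C5-C3 rises to a double bond.

Where does the drawing fix a configuration? In the reactant it fixes one at S8, and in the product it fixes one at C7, which carries four different groups.

All energies are electronic energies in the gas phase; both levels are run on one set of geometries, from B3LYP-D3(BJ)/def2-SVP; each reaction energy is taken between the reactant and the product, each at its lowest located minimum.

This step's reaction energy reads -54.0 kcal/mol at B3LYP-D3(BJ)/def2-SVP and -48.9 kcal/mol at B3LYP-D3(BJ)/def2-TZVP; that is a shift of +5.1 kcal/mol.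

Over 43 counted steps of this class, the median shift is +5.6 kcal/mol, with eight of ten between +1.6 kcal/mol and +6.2 kcal/mol; this step, one of those counted, lies inside that span.

On a further step of the class, add 5.6 kcal/mol to the value at B3LYP-D3(BJ)/def2-SVP, and the result estimates that step's reaction energy at B3LYP-D3(BJ)/def2-TZVP, with a margin of 4.0 kcal/mol, that span's farthest reach from its median; the margin tells how well the one level can stand in for the other in this class, not how accurate either is.

Worked on this step, -54.0 kcal/mol plus 5.6 kcal/mol makes -48.4 kcal/mol; the value computed at B3LYP-D3(BJ)/def2-TZVP is -48.9 kcal/mol, a gap of 0.5 kcal/mol, inside the margin.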